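Which groups sit on the reacting atoms, and what links them? The step as drawn is `C[C:3]#[N+:1][CH2-:5].CCO[C:6](C)=[CH2:2]>>CCO[C@@:6]1(C)[C:3](C)=[N:1][CH2:5][CH2:2]1`.

As drawn, from left to right, this step is a 1,3-dipolar cycloaddition of a nitrile ylide to an alkene.

What does the first molecule, `C[C:3]#[N+:1][CH2-:5]`, bring to the step? Its C3 carries a methyl group and a triple bond to N1, and N1 bears a formal positive charge. C5, bound to N1, is a methylene end with a formal negative charge.

What does the second molecule, `CCO[C:6](C)=[CH2:2]`, bring? Its C6 carries a methyl group and an ethoxy group, whose oxygen sits directly on that carbon. A double bond joins C6 to C2, a methylene end.

Which bonds are new on the product side? Two bonds form. C3-C6 links the two carbons that carry methyl groups, and C5-C2 links the two methylene ends.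

Which bonds are gone? No bond breaks as drawn. C6-C2 drops to a single bond, and the triple bond at C3 appears as a double bond to nitrogen on the product side.

What stands on the product side? The product `CCO[C@@:6]1(C)[C:3](C)=[N:1][CH2:5][CH2:2]1` is one molecule with a five-membered ring that holds one nitrogen atom, and it bears no formal charge. C6 is drawn as a stereocentre with a single configuration.

A reaction energy here is the product side's energy less the reactant side's, taken between the separate, relaxed molecules of the two sides; a single level serves throughout, B3LYP-D3(BJ)/def2-SVP in the gas phase, for geometries and harmonic frequencies too; throughout this class two molecules become one; each species counts as an ideal gas at 1 atm, 298.15 K. This step's reaction energy: -65.2 kcal/mol in electronic energy, -45.8 kcal/mol in free energy; the correction is +19.4 kcal/mol. +15.4 kcal/mol is the entropy term by itself: two freely moving molecules have become one, which trades translation and rotation for vibration; the rest of the correction, +4.0 kcal/mol, is zero-point energy and thermal enthalpy. Across all classes, over 22,021 computed steps in which two molecules become one (none larger than 28 non-hydrogen atoms), the correction has a median of +18.1 kcal/mol, and four in five lie between +16.1 kcal/mol and +19.7 kcal/mol; so a step of no known class is estimated by its electronic reaction energy plus 18.1 kcal/mol, with 2.0 kcal/mol as the margin. The margin is too narrow for some kinds of joining, though, whose correction is only about 15 kcal/mol. Counting this class alone, 262 steps give a median correction of +19.4 kcal/mol, four in five between +18.3 kcal/mol and +20.3 kcal/mol; the step told here stands inside that range. With the class known, add 19.4 kcal/mol to a further step's electronic reaction energy to get the one in free energy, with a margin of 1.1 kcal/mol, that range's farthest reach from its median; the two margins come from how far the corrections scatter; the error of the level itself is in neither. Here the rule by the count of molecules yields -47.1 kcal/mol and the calculation -45.8 kcal/mol: a gap of 1.3 kcal/mol, inside that rule's margin of 2.0 kcal/mol. The class's rule on this step: -65.2 kcal/mol plus 19.4 kcal/mol gives -45.8 kcal/mol, which is the computed value to the tenth; the nearer estimate is the class's. On the same geometries the more reliable ωB97M-V/def2-TZVP gives this step an electronic reaction energy of -72.4 kcal/mol.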